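Look at what the drawing puts around the reacting atoms: `CC(=O)OC[CH2:7][c:8]1[n:9][o:4][c:5](=O)[o:2]1>>CC(=O)OC[CH2:7][N:9]=[C:8]=[O:2].O=[C:5]=[O:4]`. On the left, C8 sits in a five-membered ring with N9, O4, C5 and O2, and C5 carries a carbonyl oxygen outside that ring. C8 also bears C7, a methylene group, and one carbon beyond C7 stands the oxygen of the ester group. Which bonds change? C7-N9 forms, while C7-C8, N9-O4 and C5-O2 break. You can see that C5 leaves with O4 and its carbonyl oxygen as carbon dioxide. C8, N9 and O2 remain as the isocyanate on C7. The step drawn here, read from left to right, is a loss of carbon dioxide from a dioxazolone to an isocyanate (the Lossen type).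

How high should the climb be? The forecaster reasoned that the cost lay mainly in cleaving the nitrogen-oxygen bond and in losing the conjugation of the ring. It reasoned that the forming carbon dioxide and the migrating carbon would pay some of that back. The forecaster thought that a saturated carbon would need a strong push to migrate. The forecaster judged the ester group too remote to change the migration much, so the barrier should sit near a generic value. And the other end of the step? The forecaster expected the products to lie well below the reactant. It reasoned that carbon dioxide and the isocyanate were very stable products. It reasoned that the ring given up held a weak nitrogen-oxygen single bond. It expected the migration to add to the gain.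

Now for the calculation. Unless something else is named, an energy here is an electronic energy at ωB97M-V/def2-TZVP on geometries from B3LYP-D3(BJ)/def2-SVP in the gas phase, and a barrier is counted from the reactant at its lowest located minimum. For this saddle point you get a barrier of 43.0 kcal/mol in electronic energy above the reactant at its lowest located minimum at ωB97M-V/def2-TZVP//B3LYP-D3(BJ)/def2-SVP in the gas phase. The blind forecast of 33.0 kcal/mol for the barrier in electronic energy above the reactant at its lowest located minimum at ωB97M-V/def2-TZVP//B3LYP-D3(BJ)/def2-SVP in the gas phase lies 10.0 kcal/mol under the calculated value.

What happens when you change the kind of energy? Zero-point energy is the vibrational energy that a molecule keeps even in its lowest vibrational state. Including it gives a barrier of 39.8 kcal/mol in electronic energy with zero-point energy above the reactant at its lowest located minimum at ωB97M-V/def2-TZVP//B3LYP-D3(BJ)/def2-SVP in the gas phase. Enthalpy comes next, with a barrier of 40.4 kcal/mol in enthalpy above the reactant at its lowest located minimum at ωB97M-V/def2-TZVP//B3LYP-D3(BJ)/def2-SVP in the gas phase. Free energy brings a barrier of 39.4 kcal/mol in free energy (harmonic, 1 atm) above the reactant at its lowest located minimum at ωB97M-V/def2-TZVP//B3LYP-D3(BJ)/def2-SVP in the gas phase. Treat the low modes differently and you read a barrier of 39.3 kcal/mol in free energy (low modes after Grimme, 1 atm) above the reactant at its lowest located minimum at ωB97M-V/def2-TZVP//B3LYP-D3(BJ)/def2-SVP in the gas phase. Switch the standard state and you have a barrier of 39.4 kcal/mol in free energy (harmonic, 1 M) above the reactant at its lowest located minimum at ωB97M-V/def2-TZVP//B3LYP-D3(BJ)/def2-SVP in the gas phase and a barrier of 39.3 kcal/mol in free energy (low modes after Grimme, 1 M) above the reactant at its lowest located minimum at ωB97M-V/def2-TZVP//B3LYP-D3(BJ)/def2-SVP in the gas phase.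

What do other levels say on the same geometries? With the saddle point and the minima on both sides kept as optimised at B3LYP-D3(BJ)/def2-SVP, the barrier in electronic energy above the reactant at its lowest located minimum in the gas phase comes to 39.0 kcal/mol at B3LYP-D3(BJ)/def2-SVP, 39.0 kcal/mol at B3LYP-D3(BJ)/6-31G(d), 49.2 kcal/mol at M06-2X/6-31G(d), 46.8 kcal/mol at PBE0-D3(BJ)/def2-SVP and 43.0 kcal/mol at ωB97M-V/def2-TZVP. Now compare each with the geometry's own level. For the change of basis, in electronic energy in the gas phase, the change from B3LYP-D3(BJ)/def2-SVP to B3LYP-D3(BJ)/6-31G(d)//B3LYP-D3(BJ)/def2-SVP moves the barrier, counted from the reactant at its lowest located minimum, by 0.0 kcal/mol, which counts as about the same. The next functional tells another story: in electronic energy in the gas phase, the change from B3LYP-D3(BJ)/def2-SVP to M06-2X/6-31G(d)//B3LYP-D3(BJ)/def2-SVP raises the barrier, counted from the reactant at its lowest located minimum, by 10.2 kcal/mol. Then, in electronic energy in the gas phase, the change from B3LYP-D3(BJ)/def2-SVP to PBE0-D3(BJ)/def2-SVP//B3LYP-D3(BJ)/def2-SVP raises the barrier, counted from the reactant at its lowest located minimum, by 7.8 kcal/mol.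

And a continuum around the molecule? Going from the gas phase to a conductor-like polarizable continuum model of acetonitrile at B3LYP-D3(BJ)/def2-SVP, in electronic energy, raises the barrier, counted from the reactant at its lowest located minimum, by 1.5 kcal/mol. With the second model, going from the gas phase to the SMD (solvation model based on density) continuum model of acetonitrile at B3LYP-D3(BJ)/def2-SVP, in electronic energy, raises the barrier, counted from the reactant at its lowest located minimum, by 1.6 kcal/mol. Going from the gas phase to a conductor-like polarizable continuum model of toluene at B3LYP-D3(BJ)/def2-SVP, in electronic energy, moves the barrier, counted from the reactant at its lowest located minimum, by 0.8 kcal/mol, which counts as about the same. Likewise, going from the gas phase to the SMD (solvation model based on density) continuum model of toluene at B3LYP-D3(BJ)/def2-SVP, in electronic energy, moves the barrier, counted from the reactant at its lowest located minimum, by 0.9 kcal/mol, which counts as about the same.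

Where does the step lead? The path ends with a reaction energy of -41.9 kcal/mol in electronic energy between the minima at the two ends of the path at ωB97M-V/def2-TZVP//B3LYP-D3(BJ)/def2-SVP in the gas phase. The geometry's own level has a reaction energy of -47.4 kcal/mol in electronic energy between the minima at the two ends of the path at B3LYP-D3(BJ)/def2-SVP in the gas phase. The separated products give a reaction energy of -36.7 kcal/mol in electronic energy between the separate, relaxed molecules of the two sides at ωB97M-V/def2-TZVP//B3LYP-D3(BJ)/def2-SVP in the gas phase. The blind forecast of -55.0 kcal/mol for the reaction energy in electronic energy between the separate, relaxed molecules of the two sides at ωB97M-V/def2-TZVP//B3LYP-D3(BJ)/def2-SVP in the gas phase lies 18.3 kcal/mol under the calculated value.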